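`C[C@@H:8]1[N:7]=[N:2][CH2:1][CH:5]=[C:9]1Cl>>C/[CH:8]=[C:9](\Cl)[CH:5]=[CH2:1].[N:7]#[N:2]`

`C[C@@H:8]1[N:7]=[N:2][CH2:1][CH:5]=[C:9]1Cc1ccccc1>>C/[CH:8]=[C:9](\Cc1ccccc1)[CH:5]=[CH2:1].[N:7]#[N:2]`

Each of the two reactions drawn here, read from left to right, is a retro-Diels-Alder loss of dinitrogen from a 3,6-dihydropyridazine to a diene.

The chloro member carries a chlorine atom on C9, and the benzyl member carries a benzyl group there, a methylene linking C9 to a phenyl ring; every other atom of the two reactants is alike. Each reactant is a six-membered ring with two adjacent nitrogen atoms and one carbon-carbon double bond. Around the ring in both members run C8, which bears a methyl group and a hydrogen, then N7, N2, the methylene C1, the methine C5, and C9, which is bonded back to C8. N7 and N2 are joined by a double bond, as are C5 and C9. In both members C8-N7 breaks and C1-N2 breaks, and no new bond forms between atoms that were apart. C8-C9 rises to a double bond, C5-C1 rises to a double bond, and C9-C5 drops to a single bond. N2-N7 ends as the triple bond of dinitrogen. The changed group stands on C9, which keeps all its neighbours; C9 is next to C8, an atom that loses its bond to nitrogen, and C5 stands between C9 and C1. The products are dinitrogen and a five-carbon diene, with C1, C5, C9, C8 and the methyl carbon in a chain and the chlorine atom or the benzyl group on C9.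

A gap is called only where it is larger than 1.0 kcal/mol; every barrier below is an electronic energy at B3LYP-D3(BJ)/def2-SVP; for either member a barrier is the height above the reactant at its lowest located minimum; the energies in both media rest on the geometries optimised in the gas phase.

The barriers in the gas phase are 8.3 kcal/mol for the chloro member and 9.5 kcal/mol for the benzyl member; the chloro member's is the lower by 1.2 kcal/mol.

The chloro member's barrier stands at 9.2 kcal/mol and the benzyl member's at 10.6 kcal/mol in a conductor-like polarizable continuum model of toluene; the gap is 1.4 kcal/mol, and the lower barrier is the chloro member's.

Going from the gas phase to the conductor-like model of toluene, the barrier of the chloro member moves by +0.9 kcal/mol, that of the benzyl member by +1.1 kcal/mol; the benzyl member's barrier less the chloro member's makes a gap of +1.2 kcal/mol before the change and of +1.4 kcal/mol after, a move of 0.2 kcal/mol.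

For the 315 pairs counted in this class, which 253 reactions make up, a barrier's move has a median size of 1.1 kcal/mol, a gap's move one of 0.2 kcal/mol, and eight of ten gaps move by no more than 0.4 kcal/mol; the order that is called in the gas phase, in 144 pairs, stands in the conductor-like model of toluene in 127, is turned round in none and is too close to call in 17; this pair is among those counted.

Where a further pair of the class comes in, the gap in the gas phase carries over to the conductor-like model of toluene as it is, within 0.4 kcal/mol in eight cases of ten; the barriers themselves move at least twice as far: 1.1 kcal/mol in the median against 0.2 kcal/mol; these numbers leave aside how near the continuum model comes to the truth.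

Worked on this pair: a move of 0.2 kcal/mol, within the allowance of 0.4 kcal/mol; the chloro member has the lower barrier in the gas phase and in the conductor-like model of toluene alike: the order holds.

How often such an estimate holds was counted on some computed cases of the class; for further cases it may hold less often.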